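Study notes: one alkyne, four dienes. Start with what sits on the reacting atoms. The alkyne is `O=[N+]([O-])[C:4]#[C:2]C(F)(F)F`. All four members share it. Its two triple-bonded carbons are C4 and C2: C4 carries the nitro group and C2 carries the trifluoromethyl group. The partner is a butadiene with one group on an inner carbon, and the methyl case with its labels is `C[C:5]([CH:7]=[CH2:8])=[CH2:9]`. Reading those labels: C8 and C9 are the two methylene ends, C7 is the inner carbon that keeps its hydrogen, and C5 is the inner carbon that bears the group. C5 is double-bonded to C9 and single-bonded to C7, and C7 is double-bonded to C8.

The whole change as drawn, methyl case: `C[C:5]([CH:7]=[CH2:8])=[CH2:9].O=[N+]([O-])[C:4]#[C:2]C(F)(F)F>>C[C:5]1=[CH:7][CH2:8][C:2](C(F)(F)F)=[C:4]([N+](=O)[O-])[CH2:9]1`. Two bonds form, C8-C2 and C9-C4. They close a ring of six atoms, running C5, C7, C8, C2, C4, C9 and back to C5. Keep the pairing straight: the methylene end beside C7 goes to the carbon with the trifluoromethyl group, and the methylene end beside C5 goes to the carbon with the nitro group. The drawn product is `C[C:5]1=[CH:7][CH2:8][C:2](C(F)(F)F)=[C:4]([N+](=O)[O-])[CH2:9]1`. Inside that ring, C7-C5 rises to a double bond. C8-C7 drops to a single bond, and C5-C9 drops to a single bond as well. C2-C4 is drawn triple in the alkyne and double in the ring.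

Only the group on C5 varies. The other three dienes are `[CH2:8]=[CH:7][C:5](=[CH2:9])c1ccc(F)cc1` with the 4-fluorophenyl group, `[CH2:8]=[CH:7][C:5](=[CH2:9])Br` with the bromo group and `[CH2:8]=[CH:7][C:5](=[CH2:9])C#N` with the cyano group. Where does that group sit relative to the new bonds? It stands on an atom that takes no new bond, directly beside C9, while C7 lies between it and C8. Grouping by what is drawn: the methyl, 4-fluorophenyl and cyano groups attach through carbon, and the bromo group attaches through a halogen atom. Among the three carbon-bound groups, the 4-fluorophenyl and cyano groups put a multiple bond right next to C5, and the methyl group has single bonds only. In the 4-fluorophenyl group the fluorine stands on the ring carbon opposite the one bound to C5.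

What would the structures alone lead one to expect for the barriers? The forecaster reasoned that the nitro and trifluoromethyl groups would leave the alkyne about as poor in electrons as a dienophile could be. It reasoned that the barrier would then hang on how readily each diene would give up electron density. It also reasoned that the group's ability to stabilise charge at C5 would count. The forecaster expected that the 4-fluorophenyl group would spread charge from C5 over its ring and raise the filled orbital of the diene, and that this member would have the lowest barrier. The forecaster thought that the methyl group would be a modest donor, and that its member should come next. The forecaster judged that the weak lone-pair donation of bromine and its inductive pull would roughly cancel, and that the bromo member would sit third. The forecaster argued that the cyano group would pull electron density out of the diene, and that its member should have the highest barrier.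

Now to the calculation. Unless the sentence names something else, read every energy as electronic energy at ωB97M-V/def2-TZVP on geometries from B3LYP-D3(BJ)/def2-SVP in the gas phase and every barrier as measured from the separated molecules. The blind forecast that the barriers would rise in the order the 4-fluorophenyl member, the methyl member, the bromo member and the cyano member holds: in rising order of the barrier in electronic energy above the separated molecules at ωB97M-V/def2-TZVP//B3LYP-D3(BJ)/def2-SVP in the gas phase: the 4-fluorophenyl member, 6.6 kcal/mol; the methyl member, 8.1 kcal/mol; the bromo member, 9.9 kcal/mol; the cyano member, 11.4 kcal/mol. The calculation leaves a range of 4.8 kcal/mol between the lowest and the highest value of the barrier in electronic energy above the separated molecules at ωB97M-V/def2-TZVP//B3LYP-D3(BJ)/def2-SVP in the gas phase in the series.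

On to the saddle point itself, with one note for what comes: the charges are IAO charges and the bond orders are of Wiberg's kind, in the IAO basis, at B3LYP-D3(BJ)/def2-SVP. How far have C8-C2 and C9-C4 come there? Reading the bond orders along the path, C8-C2 has made 21% of its change in bond order at the transition state of the methyl member, and C9-C4 has made 20% of its change in bond order. C8-C2 and C9-C4 are about equally far along at the transition state of the methyl member. Next diene in the list: C8-C2 has made 19% of its change in bond order at the transition state of the 4-fluorophenyl member, while C9-C4 has made 20% of its change in bond order. C9-C4 and C8-C2 are about equally far along at the transition state of the 4-fluorophenyl member. Then bromine on C5: C8-C2 has made 20% of its change in bond order at the transition state of the bromo member, and C9-C4 has made 21% of its change in bond order. For this diene, at the transition state of the bromo member, C9-C4 and C8-C2 are about equally far along. And with the cyano group: C8-C2 has made 20% of its change in bond order at the transition state of the cyano member, and C9-C4 has made 21% of its change in bond order. C9-C4 and C8-C2 are about equally far along at the transition state of the cyano member. Across the series, the transition state is early in all four members.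

Charges next, with the members as the contrast. Start at C9, the end beside the varying group, and line the members up: in rising order of the charge on C9 at the transition state: the 4-fluorophenyl member, -0.26 e, and the bromo member, -0.26 e, and the methyl member, -0.26 e, about the same; the cyano member, -0.23 e. The other methylene end comes out with a charge of -0.24 e on C8 at the transition state of the methyl member and a charge of -0.24 e on C8 at the transition state of the cyano member. The two remaining dienes give a charge of -0.24 e on C8 at the transition state of the bromo member and a charge of -0.24 e on C8 at the transition state of the 4-fluorophenyl member. Over on the alkyne, the methyl member has a charge of -0.09 e on C2 at the transition state of the methyl member beside a charge of 0.02 e on C4. The 4-fluorophenyl member shows a charge of -0.09 e on C2 at the transition state of the 4-fluorophenyl member and a charge of 0.02 e on C4. For bromine on the diene there is a charge of -0.09 e on C2 at the transition state of the bromo member with a charge of 0.02 e on C4. The cyano member carries a charge of -0.07 e on C2 at the transition state of the cyano member and a charge of 0.01 e on C4.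

Now the reaction energies. In rising order of the reaction energy in electronic energy between the separate, relaxed molecules of the two sides at ωB97M-V/def2-TZVP//B3LYP-D3(BJ)/def2-SVP in the gas phase: the 4-fluorophenyl member, -87.3 kcal/mol, and the methyl member, -87.3 kcal/mol, about the same; the bromo member, -85.9 kcal/mol, and the cyano member, -85.0 kcal/mol, about the same. Does the reaction energy go along with the barrier here? Among the four members, in every pair that differs in both, the lower barrier in electronic energy above the separated molecules at ωB97M-V/def2-TZVP//B3LYP-D3(BJ)/def2-SVP in the gas phase goes with the lower reaction energy between the separate, relaxed molecules of the two sides; in two further pairs the barrier differs though the reaction energy does not.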